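The question is which bonds change in the step `[H]/[N:1]=[C:2](/C)[CH2:6][CH:8](O)[NH2:4]>>[H]/[N:4]=[CH:8]\O.C[C:2]([NH2:1])=[CH2:6]`, and how high its barrier stands at two levels of calculation. In the reactant `[H]/[N:1]=[C:2](/C)[CH2:6][CH:8]([NH2:4])O`, C2 bears a methyl group and a double bond to N1, which carries one hydrogen; next to C2 stands the methylene carbon C6, and C6 is bonded to C8, which bears a hydroxyl group, a hydrogen and the amino nitrogen N4. The bonds that change in this step: a hydrogen-nitrogen bond forms, a carbon-carbon bond breaks, a hydrogen-nitrogen bond breaks, a carbon-carbon single bond becomes a double bond, a carbon-nitrogen single bond becomes a double bond and a carbon-nitrogen double bond becomes a single bond; the members of its class, steps that start from one molecule, drawn from a public data set and recomputed here, share this pattern. In the steps of one class the same bonds change and the same ones share an atom; the members have at most 10 non-hydrogen atoms.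

The hydrogen H4 starts on the amino group at N4 and ends on N1: N1-H4 forms and N4-H4 breaks. C8-C6 breaks, and the reactant comes apart into two molecules. At the saddle point, N1, C2, C6, C8, N4 and H4 form a ring of six atoms. In one product, `[H]/[N:4]=[CH:8]\O`, C8-N4 rises to a double bond; C8 now bears the hydroxyl group and a hydrogen, and N4 bears one hydrogen. In the other, the enamine `[CH2:6]=[C:2](C)[NH2:1]`, C6-C2 rises to a double bond with C6 as a methylene end, and C2-N1 drops to a single bond, which leaves N1 an amino group on C2 with H4 as its second hydrogen.

On geometries from B3LYP-D3(BJ)/def2-SVP throughout: electronic energies in the gas phase, with barriers from the minimum at the reactant end of the path. Between B3LYP/def2-SVP and B3LYP-D3(BJ)/def2-SVP this step's barrier moves by -1.1 kcal/mol: from 43.8 kcal/mol to 42.7 kcal/mol. The 46 steps of its class computed alike show -0.7 kcal/mol in the median for that change, eight of ten between -1.4 kcal/mol and -0.2 kcal/mol: this step lies inside that span. Take the barrier at B3LYP/def2-SVP of a next step computed alike and add the median of its class; the barrier at B3LYP-D3(BJ)/def2-SVP should lie within 0.7 kcal/mol of that: the sum lay that near in eight of ten or more of the steps counted. If nothing is added, this step's barrier at B3LYP/def2-SVP is 1.1 kcal/mol off the one at B3LYP-D3(BJ)/def2-SVP; the class's median added gives a sum of 43.1 kcal/mol, 0.4 kcal/mol away: within the allowance. This step is itself among the 46 steps counted. With the geometries unchanged, a better level, ωB97M-V/def2-TZVP, gives this step a barrier of 51.5 kcal/mol.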